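Start at the far end of the drawn structure: `CC[C@H](N)[CH2:1][N:6]([C:2]([C@H:3]1c2cc(-c3cccc(O)c3)c(Cl)cc2N=CN1c1cc(C)cc(C)c1)=[O:5])[CH3:4]`. An ethyl group hangs on a stereocentre that also carries a primary amine, and that carbon leads through the methylene C1 to N6. N6 holds three carbons: C1, the methyl C4 and the carbonyl carbon C2, which bears O5. Past C2 comes C3, a stereocentre inside a six-membered ring with two nitrogens, fused to a benzene ring. The ring nitrogen bonded to C3 carries a phenyl group with two methyl groups, and a double bond joins the other ring nitrogen to the carbon between them. The fused benzene ring carries a chlorine and, beside it, a phenyl group bearing a hydroxyl. The neural network potential OrbMol v2 supplied both energies and geometries. The moving part is C2-N6, with O5 and C3 on its carbon end and C1 and C4 on its nitrogen end. What happens here is a rotation about the bond from carbon to nitrogen in a tertiary amide. The drawing leaves several things open. Which group sits on the side of O5 at each end of the turn? Where do C1 and C4 go at the top of the path? How does the length of C2-N6 respond, and does N6 keep its three bonds in one plane or fold? What happens to the other two bonds at C2? What does the turn cost, and do the two forms end level? Now the geometry, step by step. C4 and C1 trade places: C4 is on the side of O5 in the form it leaves, C1 in the form it reaches. At the saddle point the torsion O5-C2-N6-C1 comes to 60°; it is about -170° in the form it leaves and about -10° in the form it reaches. At the transition state the dihedral angle O5-C2-N6-C4 comes to -81°; it is about 0° in the form it leaves and about 175° in the form it reaches. At the transition state C4 and C1 straddle the carbonyl plane and lean toward O5. At the transition state C2-N6 measures 1.42 Å; it is 1.35 Å in the form it leaves and 1.35 Å in the form it reaches. The sum of the three bond angles at N6 moves from 359° through about 345° in the transition state to 360°. C2-O5 reads 1.20 Å in the transition state, against 1.22 Å in the form it leaves and 1.22 Å in the form it reaches. C2-C3 passes from 1.55 Å in the form it leaves to 1.54 Å in the transition structure and to 1.55 Å in the form it reaches. Only one of the two paths over the top was followed. On to the energy ledger. Gas-phase electronic energy is meant, measured from the first minimum. The climb goes through a saddle point 18.3 kcal/mol above the start. The path started from one initial conformer. The end minus the start comes to 0.6 kcal/mol, and the two count as level. OrbMol v2 imitates ωB97M-V with def2-TZVPD.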